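The reactant `COC(=O)[C:2]1=[C:9](C(=O)OC)[C:5](=[O:10])[C:1](=[O:8])[O:7]1` carries two methyl ester groups on its ring, one on C2 and one on C9, and these two carbons are joined by the ring's carbon-carbon double bond. Next to C9 stands C5, a ketone carbon bearing O10. Next to C5 stands C1, a carbonyl carbon bearing O8. C1 is bonded to the ring oxygen O7, and O7 is bonded to C2, which gives a five-membered ring of four carbons and one oxygen. C1 and C5 carry no group beyond their carbonyl oxygens, and no ring atom bears hydrogen. The reaction as drawn is `COC(=O)[C:2]1=[C:9](C(=O)OC)[C:5](=[O:10])[C:1](=[O:8])[O:7]1>>COC(=O)[C:2]([C:9](C(=O)OC)=[C:5]=[O:10])=[O:7].[C-:1]#[O+:8]`. As drawn, from left to right, this step is a loss of carbon monoxide from a furan-2,3-dione to an alpha-oxoketene. One molecule gives two, with no other reagent drawn. Two bonds break, O7-C1 and C1-C5, and these are the two bonds that hold C1 in the ring. Neither ester group has a bond among those that change, and no hydrogen atom moves. In the open-chain product `COC(=O)[C:2](=[O:7])[C:9](=[C:5]=[O:10])C(=O)OC`, O7-C2 rises to a double bond, so that C2 is a ketone carbon holding its ester group. C9-C2 drops to a single bond, and C5-C9 rises to a double bond, so that C9, C5 and O10 make up a ketene unit, with C9 holding the other ester group. C1 departs with O8 as the second product, `[C-:1]#[O+:8]`, in which C1-O8 is drawn as a triple bond, with a formal negative charge on C1 and a formal positive charge on O8. In this class one molecule passes through the saddle point; level, geometries and harmonic frequencies: B3LYP-D3(BJ)/def2-SVP, gas phase; both barriers count from the reactant at its lowest located minimum. Zero-point energy is what a molecule's vibrations keep at absolute zero; a barrier takes in its change from starting point to saddle point. The barrier goes from 22.8 kcal/mol in electronic energy to 20.2 kcal/mol with zero-point energy: by -2.6 kcal/mol. Four in five of 313 counted reactions of the class show a correction from -3.0 kcal/mol to -2.5 kcal/mol, median -2.8 kcal/mol. Taking 2.8 kcal/mol off the electronic barrier of each of these reactions gave the one with zero-point energy to within 0.3 kcal/mol in at least four cases in five: the margin to keep. 22.8 kcal/mol less 2.8 kcal/mol leaves 20.0 kcal/mol; computed: 20.2 kcal/mol; the gap, 0.2 kcal/mol, lies inside the margin.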